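`[CH:8]#[N+:1][O-:2].[CH2:6]=[O:4]>>[CH:8]1=[N:1][O:2][CH2:6][O:4]1`

`C[C:8]#[N+:1][O-:2].[CH2:6]=[O:4]>>C[C:8]1=[N:1][O:2][CH2:6][O:4]1`

The pair shown is made of two reactions of a single class: from left to right as drawn, a 1,3-dipolar cycloaddition of a nitrile oxide to a carbonyl group each time.

The single change is the group on C8: a hydrogen in the hydrogen member, a methyl group in the methyl member. On the left-hand side of each reaction stand two separate molecules. One is the nitrile oxide, a chain of C8, N1 and O2, with C8 triply bonded to N1, a positive charge on N1 and a negative charge on O2. The other is the carbonyl partner, with C6 double-bonded to O4. On the right-hand side stands one neutral five-membered ring, running C8, N1, O2, C6, O4. Two bonds form, C8-O4 and O2-C6. No pair of atoms comes apart: C8-N1 drops to a double bond and O4-C6 drops to a single bond. On both sides the changed group sits directly on C8, itself an atom whose bonds change.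

Either member's reaction energy is a difference between the separate, relaxed molecules of the two sides: right-hand side less left-hand side; reaction energies are ranked with their signs, the more negative being the lower, and not ranked at 1.0 kcal/mol or less apart; neither kind of energy has structures of its own: structures and harmonic frequencies are those of B3LYP-D3(BJ)/def2-SVP; the four reaction energies are computed at B3LYP-D3(BJ)/def2-SVP for the gas phase; the zero-point-corrected energy of a molecule is its electronic energy together with what its harmonic vibrations hold at absolute zero. The reaction energies in electronic energy are -35.0 kcal/mol (the hydrogen member) and -36.7 kcal/mol (the methyl member): the methyl member is lower in reaction energy by 1.7 kcal/mol. For the reaction energy in the zero-point-corrected energy the calculation returns -28.8 kcal/mol for the hydrogen member and -31.5 kcal/mol for the methyl member; the methyl member's reaction energy is the lower of the two, by 2.7 kcal/mol. The difference, the methyl member's reaction energy less the hydrogen member's, is what a formal exchange would cost or give: the methyl member's reaction forwards together with the hydrogen member's backwards. The hydrogen member's reaction energy shifts by +6.2 kcal/mol between electronic energy and the zero-point-corrected energy; the methyl member's shifts by +5.2 kcal/mol; the difference was -1.7 kcal/mol and becomes -2.7 kcal/mol: a change of 1.0 kcal/mol. The count for this class covers 42 pairs built from 42 reactions: a reaction energy shifts by 4.4 kcal/mol in the median, a difference by 1.2 kcal/mol (sizes only); eight in ten differences change by 1.5 kcal/mol at most; a lower member can be named in electronic energy in 40 pairs: in the zero-point-corrected energy the same member is lower in 40, the other in none, and the call is too close in none; this pair was itself counted. Looking ahead to the next pair of this class, estimate the difference in the zero-point-corrected energy by the one in electronic energy; eight times out of ten the two lie within 1.5 kcal/mol; the lower member stays the lower in 40 of 40 pairs that can be ranked; for a single reaction energy the median shift is 4.4 kcal/mol, two times the difference's 1.2 kcal/mol or more; the accuracy of the harmonic treatment is not what these counts test. This pair's own difference changes by 1.0 kcal/mol between the two settings, within the rule's 1.5 kcal/mol; and the methyl member keeps the lower reaction energy from electronic energy to the zero-point-corrected energy.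

How often such an estimate holds was counted on some computed cases of the class; for further cases it may hold less often.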